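Let us begin with what stands on the board: `O=C1CC[N+:3](=[CH2:1])[N-:7]1.CC(=O)[C:5](C)=[CH2:9]>>CC(=O)[C@:5]1(C)[CH2:1][N:3]2CCC(=O)[N:7]2[CH2:9]1`. On the left, C1 is a methylene end, double-bonded to N3, and N3 carries a formal positive charge. N7 sits next to N3 in the same ring and carries the formal negative charge. N7 is also bonded to a ring carbonyl carbon, and two methylene groups lead from that carbon back to N3. In the other reactant, C9 is a terminal methylene, double-bonded to C5, and C5 bears a methyl group and an acetyl group.

The step drawn here, read from left to right, is a 1,3-dipolar cycloaddition of an azomethine imine to an alkene.

Partner A is `[CH2:1]=[N+:3]1CCC(=O)[N-:7]1`, which bears C1, N3 and N7, and partner B is `[CH2:9]=[C:5](C)C(C)=O`, which bears C5 and C9.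

Two bonds form, C1-C5 and N7-C9. As drawn, C1-N3 drops to a single bond and C5-C9 drops to a single bond. In the drawn product, C5 carries C1, C9, the methyl group and the acetyl group, and the two rings share N3 and N7. The transition state we have on the board is exo, with the acetyl carbonyl group s-trans to the C5-C9 double bond.

Before any number, let us hear a forecaster who had only the structures to go on. The forecaster reasoned that N7 would be the nucleophilic end of the dipole. It reasoned that the acetyl group would draw electron density out of the alkene and leave C9 as the electrophilic end. From the structures one would expect a strong interaction between N7 and C9, and N7-C9 should be the more developed bond. The forecaster thought that the methyl and acetyl groups on C5 would keep C1-C5 long. The forecaster pictured a transition state in which N7-C9 would be clearly shorter than C1-C5. The forecaster reasoned that the acetyl group would lower the barrier and that the new quaternary centre at C5 would add to it.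

Now we go to the saddle point itself. The optimised structure has 2.23 Å for C1-C5 and 2.07 Å for N7-C9 at the transition state. For scale, the calculation has C1-C5 measuring 1.56 Å at the product end of the path and N7-C9 measuring 1.44 Å.

The blind forecast of 2.45 Å for C1-C5 at the transition state is 0.22 Å longer than the calculated value.

The forecast of 2.05 Å for N7-C9 is 0.02 Å shorter than the calculated value and counts as a hit.

How far has each bond come? The bond orders are of Wiberg's kind, in the IAO basis and the charges are IAO charges, at B3LYP-D3(BJ)/def2-SVP. We read a C1-C5 bond order of 0.35 at the transition state and an N7-C9 bond order of 0.42, and on the two drawn double bonds we read a C1-N3 bond order of 1.38 and a C5-C9 bond order of 1.40. On average the two forming bonds stand at 39% of their change in bond order. The transition state is early.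

Now the timing of the two new bonds. The blind forecast that N7-C9 would be further along than C1-C5 at the transition state does not hold: at the transition state, N7-C9 and C1-C5 are about equally far along. Along the path N7-C9 and C1-C5 change together. Along the path the bonds change in one stage.

How high is the barrier? What follows is electronic energy at ωB97M-V/def2-TZVP on geometries from B3LYP-D3(BJ)/def2-SVP in the gas phase, with each barrier counted from the complex of the two partners, wherever nothing else is named. The calculation gives a barrier of 19.0 kcal/mol above the complex of the two partners, in electronic energy at ωB97M-V/def2-TZVP//B3LYP-D3(BJ)/def2-SVP in the gas phase.

The blind forecast of 14.0 kcal/mol for the barrier in electronic energy above the complex of the two partners at ωB97M-V/def2-TZVP//B3LYP-D3(BJ)/def2-SVP in the gas phase lies 5.0 kcal/mol under the calculated value.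

What does it cost to bend each partner into shape, and what comes back between them? The 14.2 kcal/mol of electronic energy to distort partner A, the 10.6 kcal/mol of electronic energy to distort partner B and the electronic interaction energy of -20.3 kcal/mol between them add up to the barrier of 4.5 kcal/mol in electronic energy above the separated molecules at B3LYP-D3(BJ)/def2-SVP in the gas phase.

And where does the step end? The path closes with a reaction energy of -29.4 kcal/mol between the minima at the two ends of the path, in electronic energy at ωB97M-V/def2-TZVP//B3LYP-D3(BJ)/def2-SVP in the gas phase.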